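The forecaster had the drawn structures in front of it, along with the bonds that change, the level and the medium, and it had no number of the calculation. What it looked at is this reaction: `N#CC[N:5]=[N+:9]=[N-:1].CC(=O)c1ccc([C:7]#[C:2]C)cc1>>CC(=O)c1ccc(-[c:7]2[n:5](CC#N)[n:9][n:1][c:2]2C)cc1`. The step drawn here, read from left to right, is a 1,3-dipolar cycloaddition of an azide to an alkyne. Partner A is `N#CC[N:5]=[N+:9]=[N-:1]`, which bears N1, N5 and N9, and partner B is `C[C:2]#[C:7]c1ccc(C(C)=O)cc1`, which bears C2 and C7.

Reading the drawing, N1 is the open terminal nitrogen of the azide, N9 is the middle nitrogen, and N5 carries a methylene that ends in a cyano group. On the alkyne, C7 holds the aryl ring with its acetyl group at the para position, and C2 holds a methyl group. Two bonds form, N5-C7 and N1-C2, and a five-membered ring closes in the same step. In that ring C7 keeps the aryl group, C2 keeps the methyl group, and N5 keeps its cyanomethyl arm. N5-C7 links the two substituted ends of the partners, while N1-C2 links the bare terminal nitrogen to the methyl-bearing carbon.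

From these structures one would expect the cyano group to pull electron density out of the azide. The forecaster judged the alkyne to be somewhat short of electrons as well. It thought that the acetyl group would pull on the aryl-bearing end. It reasoned that no strong donor-acceptor pairing would bring the barrier down, so a typical thermal value for a disubstituted alkyne should apply. For the geometry, the terminal nitrogen N1 was expected to engage first, so N1-C2 should be the shorter forming bond. The forecaster reasoned that N5-C7 joined the two substituted ends, so it should trail and be noticeably longer. The forecaster concluded that the ring would be partway built at the transition state, and that this transition state would be central.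

Now to what the calculation delivers. Energies are given in electronic energy at ωB97M-V/def2-TZVP//B3LYP-D3(BJ)/def2-SVP in the gas phase and a barrier is counted from the complex of the two partners, unless something else is named. The path runs in one stage, and the saddle point carries a single imaginary frequency of 421i cm-1. The climb to that saddle point comes to a barrier of 24.9 kcal/mol at ωB97M-V/def2-TZVP//B3LYP-D3(BJ)/def2-SVP in the gas phase, in electronic energy, above the complex of the two partners. The blind forecast of 27.5 kcal/mol for the barrier in electronic energy above the complex of the two partners at ωB97M-V/def2-TZVP//B3LYP-D3(BJ)/def2-SVP in the gas phase turned out 2.6 kcal/mol too high. The step as a whole ends with a -65.4 kcal/mol reaction energy at ωB97M-V/def2-TZVP//B3LYP-D3(BJ)/def2-SVP in the gas phase, in electronic energy, between the minima at the two ends of the path.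

Next come the two distances in the ring being built. Start with the terminal nitrogen, where the optimised structure has an N1-C2 distance of 2.14 Å at the transition state. The forecast of 2.15 Å for N1-C2 turned out 0.01 Å too long, which counts as a hit. At the substituted end of the ring, the same structure shows an N5-C7 distance of 2.24 Å. The forecast of 2.32 Å for N5-C7 turned out 0.08 Å too long, which counts as a hit. Set side by side, N1-C2 at the transition state, 2.14 Å, is shorter than N5-C7, 2.24 Å. The closed ring has an N1-C2 distance of 1.37 Å at the product end of the path and an N5-C7 distance of 1.37 Å. The motion across the saddle point involves both bonds: N1-C2 makes up 64% of the stretching of the two forming bonds in the imaginary mode, and N5-C7 makes up 36% of the stretching of the two forming bonds in the imaginary mode.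

The frontier orbitals of the two molecules come next. Partner B has the HOMO of partner B at -6.5 eV at B3LYP-D3(BJ)/def2-SVP and the LUMO of partner B at -1.9 eV at B3LYP-D3(BJ)/def2-SVP. Partner A has the HOMO of partner A at -7.9 eV at B3LYP-D3(BJ)/def2-SVP and the LUMO of partner A at -1.6 eV at B3LYP-D3(BJ)/def2-SVP. Pairing them up, the gap from the HOMO of partner B to the LUMO of partner A at B3LYP-D3(BJ)/def2-SVP, 4.9 eV, is smaller than the gap from the HOMO of partner A to the LUMO of partner B at B3LYP-D3(BJ)/def2-SVP, 6.0 eV.

For the electrons and the bonds at the saddle point, charges are IAO charges and bond orders are Wiberg bond orders in the IAO basis, at B3LYP-D3(BJ)/def2-SVP. Between the two molecules, partner A has taken up 0.04 e of charge at the transition state, and partner B has given up 0.04 e of charge at the transition state. The two new bonds carry an N1-C2 bond order of 0.32 at the transition state and an N5-C7 bond order of 0.24. The bonds of the azide and the alkyne carry an N5-N9 bond order of 1.42, an N9-N1 bond order of 2.13 and a C7-C2 bond order of 2.42.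

How far has the ring come at this point? N1-C2 stands at 24% of its change in bond order, and N5-C7 stands at 20% of its change in bond order. At the transition state, N1-C2 and N5-C7 are about equally far along. On average the two forming bonds stand at 22% of their change in bond order at the transition state. The blind forecast that the transition state would be central does not hold: this is an early transition state.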